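In `ClC=[C:4]=[O:8].C[C:7](Cl)=[C:9]=O>>C[C@@:7]1(Cl)/[C:4](=C\Cl)[O:8][C:9]1=O` the bonds to be made are C7-C4 and C9-O8, and the bonds to give way are C7-C9 and C4-O8, each of which drops to a single bond and remains in place. The step drawn here, read from left to right, is a [2+2] cycloaddition of two ketenes to a 4-alkylidene beta-lactone (the diketene type).

The first partner, `[O:8]=[C:4]=CCl`, is chloroketene. Its central carbon is C4, doubly bonded on one side to the terminal oxygen O8 and on the other to an unlabelled carbon that carries a chlorine and a hydrogen. The second partner, `C[C:7](Cl)=[C:9]=O`, is methylchloroketene. Its central carbon is C9, doubly bonded on one side to an unlabelled oxygen and on the other to C7, and C7 carries a methyl group and a chlorine.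

The two ketenes enter the step through different double bonds: chloroketene through its carbon-oxygen double bond C4-O8, methylchloroketene through its carbon-carbon double bond C7-C9. Each new bond joins an atom of one partner to an atom of the other. C7, the substituted end of methylchloroketene, bonds to C4, the central carbon of chloroketene. C9, the central carbon of methylchloroketene, bonds to O8, the oxygen of chloroketene.

The groups at these four atoms differ. C7 bears both the methyl group and a chlorine directly. C4 bears no chlorine of its own: the chlorine of its partner sits on the neighbouring carbon, one atom away. C9 carries the unlabelled oxygen, and O8 carries no substituent at all.

The remaining double bonds stay as they are. The carbon-oxygen double bond at C9 becomes the carbonyl group of the lactone, and the carbon-carbon double bond at C4 becomes the exocyclic alkylidene unit with its chlorine and hydrogen. The product `C[C@:7]1(Cl)[C:9](=O)[O:8]/[C:4]1=C/Cl` holds a four-membered ring of C7, C4, O8 and C9, with O8 linking C4 to the carbonyl carbon C9. In that ring C7 has four different neighbours, namely the methyl group, the chlorine, C4 and C9, and it is drawn as a stereocentre with a defined configuration.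

Counted from the complex of the two partners, the energies are electronic, at B3LYP-D3(BJ)/def2-SVP in the gas phase; how far a bond has come is measured by the share made of its change in Wiberg bond order from end to end of the path. The step has a barrier of 19.1 kcal/mol and a reaction energy of -34.5 kcal/mol. The saddle point has C7-C4 at 1.92 Å (bond order 0.45) and C9-O8 at 2.37 Å (bond order 0.10). On the mean the two forming bonds have come 28% of their way at the saddle point; the 251 steps of its class computed alike show a median of 33%, eight of ten between 26% and 44%: this step lies inside that span. Of these steps the half with a reaction energy of -30.8 kcal/mol or under has its saddle points at a median of 28%, the other half at 39%: in this class the bonds have come less far at the saddle points of the more downhill steps; this step is of the more downhill half. Beside two other classes computed alike, from the most downhill on, each with its median reaction energy and the median of how far the bonds have come at its saddle points: a 1,3-dipolar cycloaddition of a nitrile ylide to an alkyne, 46 steps: -91.5 kcal/mol, 16%; this step's class, 251 steps: -30.8 kcal/mol, 33%; an ester pyrolysis (syn elimination of an acid from a carboxylic or carbonic ester), 54 steps: +9.6 kcal/mol, 53%. Of every 100 steps of this step's class 97 have the bond in C7-C4's place further along at the saddle point, 0 the one in C9-O8's place, and in 3 the two are level or no call can be made; in this step C7-C4 is the further along. On a next step of this step's class allow for 11 points to either side of the class's median: eight of ten or more of its steps lie within that; less far the more downhill that next step is.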